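Two groups sit at or beside the reacting atoms of `C[B:8](C)[C@H:1]1[CH:7]=[CH:3][CH:6]=[C:9]1c1ccoc1>>C[B:8](C)[C@@H:7]1[CH:1]=[C:9](c2ccoc2)[CH:6]=[CH:3]1`: a dimethylboryl group on C1 and, on the neighbouring ring carbon C9, a furan ring joined through a carbon not adjacent to its oxygen. As drawn, from left to right, this step is a [1,5]-sigmatropic shift of a boryl group around a cyclopentadiene ring. The reactant, `C[B:8](C)[C@H:1]1[CH:7]=[CH:3][CH:6]=[C:9]1c1ccoc1`, is a cyclopentadiene whose five-membered carbon ring runs C1, C7, C3, C6, C9, with C9 bonded back to C1. C1 is its one saturated ring carbon; it bears one hydrogen and the boron atom B8, which carries two methyl groups. The ring double bonds of the reactant are C7-C3 and C6-C9. C7, C3 and C6 each bear one hydrogen, and C9 bears the furan ring in place of a hydrogen. Boron has three bonds to carbon on both sides of the arrow. B8-C7 forms while B8-C1 breaks, and boron thereby passes from C1 to C7, the ring neighbour of C1 other than C9. C1-C9 rises to a double bond, and C3-C6 rises to a double bond; C7-C3 drops to a single bond, and C6-C9 drops to a single bond. The carbon framework of the ring stays intact, the methyl groups stay on boron, the furan ring stays on C9, and every hydrogen stays on its carbon. In the product, `C[B:8](C)[C@H:7]1[CH:3]=[CH:6][C:9](c2ccoc2)=[CH:1]1`, C7 is the saturated ring carbon, bearing one hydrogen and the dimethylboryl group, and the new ring double bonds link C1 to C9 and C3 to C6, with the furan-bearing C9 now one ring atom removed from C7. Gas phase, electronic energies, barriers from the reactant at its lowest located minimum; the geometries come from B3LYP-D3(BJ)/def2-SVP. The barrier of this step: 4.7 kcal/mol at B3LYP-D3(BJ)/def2-SVP; 4.1 kcal/mol at ωB97M-V/def2-TZVP; the move, -0.6 kcal/mol. The class's own record, 38 steps computed alike: a median move of -1.2 kcal/mol, eight of ten from -2.2 kcal/mol to -0.5 kcal/mol: this step lies inside that span. The barrier at B3LYP-D3(BJ)/def2-SVP with the class's median added came within 1.0 kcal/mol of the barrier at ωB97M-V/def2-TZVP in eight of ten or more of these steps: allow for as much on a next step of the class. On this step itself 4.7 kcal/mol with the median added gives 3.5 kcal/mol, 0.6 kcal/mol from the 4.1 kcal/mol at ωB97M-V/def2-TZVP: within that allowance; with nothing added the two barriers lie 0.6 kcal/mol apart; this step is one of the 38 steps counted.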